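`Cl/[CH:4]=[CH:7]\[CH:1]=[CH2:8].CNC(=O)[CH:2]=[CH2:5]`

What sits on the reacting atoms? The diene `[CH2:8]=[CH:1]/[CH:7]=[CH:4]\Cl` carries a chlorine on its end carbon C4, and its other end is the methylene carbon C8. The partner has a methylene end, C5, and a carbon C2 that holds the one group that varies: the methylcarbamoyl group in `[CH2:5]=[CH:2]C(=O)NC` and the trifluoroacetyl group in `[CH2:5]=[CH:2]C(=O)C(F)(F)F`. In both members C8-C2 and C4-C5 form, and a six-membered ring closes. C1-C7 rises to a double bond, while C8-C1, C7-C4 and C2-C5 each drop to a single bond. The varied group stands directly on C2, an atom of a forming bond.

What should this change do to the barrier? The forecaster reasoned that the nitrogen lone pair of the amide would push back into the carbonyl and that this group would pull only mildly on the double bond. It expected the ketone carbonyl of the trifluoroacetyl group to be a stronger acceptor than the amide carbonyl, and it reasoned that the trifluoromethyl group would remove further density. The forecaster concluded that C5 would become strongly electrophilic and that the trifluoroacetyl member would have the lower barrier by a clear margin.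

How high are the two barriers? Energies are given in electronic energy at ωB97M-V/def2-TZVP//B3LYP-D3(BJ)/def2-SVP in the gas phase, unless something else is named, and a barrier is counted from the separated molecules. Each member's transition state is the exo one; the endo paths are not compared here. The blind forecast that the trifluoroacetyl member would have the lower barrier holds: the barrier in electronic energy above the separated molecules at ωB97M-V/def2-TZVP//B3LYP-D3(BJ)/def2-SVP in the gas phase for the trifluoroacetyl member, 22.7 kcal/mol, is lower than that for the methylcarbamoyl member, 25.5 kcal/mol. On the size of the gap, the blind forecast of 5.0 kcal/mol for the gap by which the trifluoroacetyl member would lie below the other, both barriers taken in electronic energy above the separated molecules at ωB97M-V/def2-TZVP//B3LYP-D3(BJ)/def2-SVP in the gas phase, came out 2.2 kcal/mol too large. Set side by side, the barrier in electronic energy above the separated molecules at ωB97M-V/def2-TZVP//B3LYP-D3(BJ)/def2-SVP in the gas phase of the trifluoroacetyl member lies 2.8 kcal/mol below that of the methylcarbamoyl member.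

What do the forming bonds look like at the two transition states? Bond orders are Wiberg bond orders in the IAO basis, at B3LYP-D3(BJ)/def2-SVP. C8-C2 is the bond at the carbon with the varied group, and C4-C5 is the bond at the methylene end of the partner. How far has each come? The two members are about the same in the mean share of their change in bond order that the two forming bonds have made, the share of its change in bond order that C8-C2 has made and the share of its change in bond order that C4-C5 has made, all at the transition state. Looking inside a single member, C4-C5 is further along than C8-C2 at the transition state of the trifluoroacetyl member.

How evenly do the bonds change? The synchronicity at the transition state of the trifluoroacetyl member, 0.75, is smaller than that at the transition state of the methylcarbamoyl member, 0.88.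

Where on the path do the two saddle points stand? The transition state is early in both members.

Where does the step end? The reaction energy in electronic energy between the separate, relaxed molecules of the two sides at ωB97M-V/def2-TZVP//B3LYP-D3(BJ)/def2-SVP in the gas phase for the methylcarbamoyl member, -46.9 kcal/mol, and that for the trifluoroacetyl member, -46.2 kcal/mol, are about the same.

One last pair of barriers remains, from the method of the geometries. The barrier in electronic energy above the separated molecules at B3LYP-D3(BJ)/def2-SVP in the gas phase for the methylcarbamoyl member, 18.3 kcal/mol, is higher than that for the trifluoroacetyl member, 14.5 kcal/mol.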